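On the left of `C[N+:3](=[CH2:5])[CH2-:2].C[C:1](CO)=[CH2:8]>>C[N:3]1[CH2:5][CH2:8][C@:1](C)(CO)[CH2:2]1`, a methyl group sits on N3, which is bonded to two methylene carbons, C5 and C2, while in the alkene C1 carries a methyl group and a hydroxymethyl group beside its methylene end, C8.

As drawn, from left to right, this step is a 1,3-dipolar cycloaddition of an azomethine ylide to an alkene.

In the ylide, N3 carries the formal plus charge and a double bond to C5, and C2 carries the formal minus charge and a single bond to N3. The alkene is an allylic alcohol with its double bond between C1 and C8. The product is one neutral molecule, a five-membered ring of N3, C5, C8, C1 and C2. The new bonds are C5-C8 and C2-C1. No bond is lost outright: C5-N3 drops to a single bond, and C8-C1 drops to a single bond. In the product, C1 has four carbon neighbours and is drawn as a stereocentre.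

Reaction energies are differences between the separate, relaxed molecules of the two sides; the comparison is of electronic energies in the gas phase; only the level of the energy changes: the geometries are those of B3LYP-D3(BJ)/def2-SVP. This step's reaction energy is -73.4 kcal/mol at B3LYP-D3(BJ)/def2-SVP and -76.6 kcal/mol at ωB97M-V/def2-TZVP; that is a shift of -3.2 kcal/mol. In this class, with 449 steps counted, the shift has a median of -6.9 kcal/mol, eight of ten from -8.5 kcal/mol to -5.0 kcal/mol; this step, one of those counted, lies over that span. On a further step of the class, the estimate of the reaction energy at ωB97M-V/def2-TZVP is the value at B3LYP-D3(BJ)/def2-SVP less 6.9 kcal/mol; the margin is 1.9 kcal/mol (how far the span above reaches from its median); what the margin covers is the shift's spread among the counted steps, not the error of either level. Applied to this step, the rule turns -73.4 kcal/mol into -80.3 kcal/mol (less 6.9 kcal/mol); at ωB97M-V/def2-TZVP the calculation gives -76.6 kcal/mol; the difference, 3.7 kcal/mol, is outside the margin.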